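`COC[C:3]1(COC)[N:8]=[N:6][CH2:9][S:1]1`

Student: How high is the climb when this ring gives up its nitrogen, and what happens to the two carbon-nitrogen bonds on the way?

Tutor: Let us start with what the drawing shows. C3 carries two methoxymethyl groups and is also bonded to S1 and N8. C9 is a plain methylene group between S1 and N6. N6 and N8 are joined by a double bond. The ring has five atoms. The step as drawn is `COC[C:3]1(COC)[N:8]=[N:6][CH2:9][S:1]1>>COC[C-:3](COC)[S+:1]=[CH2:9].[N:8]#[N:6]`. The step drawn here, read from left to right, is a loss of dinitrogen from a 2,5-dihydro-1,3,4-thiadiazole to a reactive thiocarbonyl ylide, which goes on to a thiirane in the Barton-Kellogg olefination. Two bonds break, C9-N6 and N8-C3, and N6 and N8 leave as `N#N`. C3, S1 and C9 stay joined in `C=[S+][C-](COC)COC`.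

What would one predict from the structures alone? The forecaster reasoned that a cyclic azo compound should lose dinitrogen on gentle heating, and it inferred its barrier from that. The forecaster expected N8-C3 to stretch first and C9-N6 to come later, since it reasoned that the fully substituted C3 would weaken N8-C3. The forecaster pictured one continuous stage through a single transition state, with no intermediate along the way. The forecaster reasoned that the gain from the nitrogen-nitrogen triple bond would be offset by the high energy of the ylide, so it concluded that the transition state should be central.

Now we can walk along the path. One convention comes beforehand: what follows is electronic energy at B3LYP-D3(BJ)/def2-SVP in the gas phase wherever nothing else is named, with each barrier counted from the minimum at the reactant end of the path. Bond orders are Wiberg bond orders in the IAO basis and charges are IAO charges.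

Keep your eye on C9-N6 and N8-C3. For these two bonds the calculation finds that at 1% of the stretch of the path in which the bonds change the electronic energy at B3LYP-D3(BJ)/def2-SVP in the gas phase is 7.4 kcal/mol above the minimum at the reactant end of the path, with C9-N6 at 1.48 Å (bond order 0.99), N8-C3 at 1.59 Å (0.90).

Where does the transition state lie? The transition state comes at 41% of the stretch of the path in which the bonds change. The blind forecast that the transition state would be central holds: the two breaking bonds have made 52% of their change in bond order at the transition state, on average: by that measure (under 40% early, over 60% late) it is central; where it lies on the way, in per cent of the stretch, is another measure.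

Do the two bonds change together or one after the other? N8-C3 is half changed at 38% of the stretch of the path in which the bonds change. C9-N6 is half changed at 42% of that stretch. The blind forecast that N8-C3 would change before C9-N6 along the path stays open: the calculation does not settle it.

As for the form of the path, the forecast that the path would run in one stage holds: along the path the bonds change in one stage.

How high is the climb, then? It comes out as a 29.3 kcal/mol barrier in electronic energy above the minimum at the reactant end of the path at ωB97M-V/def2-TZVP//B3LYP-D3(BJ)/def2-SVP in the gas phase. Beside it stands a 26.4 kcal/mol barrier in electronic energy above the minimum at the reactant end of the path at B3LYP-D3(BJ)/def2-SVP in the gas phase. The blind forecast of 27.0 kcal/mol for the barrier in electronic energy above the minimum at the reactant end of the path at B3LYP-D3(BJ)/def2-SVP in the gas phase was 0.6 kcal/mol too high, which counts as a hit.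

Look again at C9-N6 and N8-C3, where at 99% of the stretch of the path in which the bonds change the electronic energy at B3LYP-D3(BJ)/def2-SVP in the gas phase is 10.4 kcal/mol above the minimum at the reactant end of the path, with C9-N6 at 2.79 Å (bond order 0.06), N8-C3 at 2.61 Å (0.06). The point at 99% of that stretch is not the path's end: its energy stands 5.0 kcal/mol above the minimum at the product end of the path. The step has a 5.4 kcal/mol reaction energy in electronic energy between the minima at the two ends of the path at B3LYP-D3(BJ)/def2-SVP in the gas phase. With the geometries unchanged, a better level, ωB97M-V/def2-TZVP, gives this step a reaction energy of +0.9 kcal/mol.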